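Groups first, as drawn: `C[C:1]1=[N+:3]([O-:8])CCC1.CC[C:7]#[C:2]C>>CC[C:7]1=[C:2](C)[O:8][N:3]2CCC[C@@:1]21C`. In the first reactant, C1 carries a methyl group and is double-bonded to N3. N3 has the formal plus charge and bears O8, which has the formal minus charge. Three methylene groups lead from N3 back to C1, closing a five-membered ring. In the second reactant, C7 carries an ethyl group and C2 a methyl group. The step drawn here, read from left to right, is a 1,3-dipolar cycloaddition of a nitrone to an alkyne. Two bonds form, C1-C7 and O8-C2, while C1-N3 drops to a single bond and C2-C7 drops to a double bond. The reacting atoms C1, N3, O8, C2 and C7 form a ring of five atoms at the transition state.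

That saddle point is one structure, yet what is the number to write down as its barrier? How far does the number move with the kind of energy? And how far does it move with the place where the count starts?

Convention for these notes: energies are given in electronic energy at ωB97M-V/def2-TZVP//B3LYP-D3(BJ)/def2-SVP in the gas phase and a barrier is counted from the separated molecules, unless something else is named. The step has a barrier that comes to 15.9 kcal/mol in electronic energy above the separated molecules at ωB97M-V/def2-TZVP//B3LYP-D3(BJ)/def2-SVP in the gas phase. Zero-point energy is the opening rung of the ladder, and here the step shows a barrier that comes to 17.2 kcal/mol in electronic energy with zero-point energy above the separated molecules at ωB97M-V/def2-TZVP//B3LYP-D3(BJ)/def2-SVP in the gas phase. Enthalpy is the next rung, with a barrier that comes to 16.4 kcal/mol in enthalpy above the separated molecules at ωB97M-V/def2-TZVP//B3LYP-D3(BJ)/def2-SVP in the gas phase. The move to free energy brings a barrier that comes to 32.8 kcal/mol in free energy (harmonic, 1 atm) above the separated molecules at ωB97M-V/def2-TZVP//B3LYP-D3(BJ)/def2-SVP in the gas phase. Giving the low modes their own treatment leaves a barrier that comes to 31.9 kcal/mol in free energy (low modes after Grimme, 1 atm) above the separated molecules at ωB97M-V/def2-TZVP//B3LYP-D3(BJ)/def2-SVP in the gas phase.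

The standard state is the reference concentration at which the free energy of a species is quoted. In the molar state the harmonic treatment has a barrier that comes to 30.9 kcal/mol in free energy (harmonic, 1 M) above the separated molecules at ωB97M-V/def2-TZVP//B3LYP-D3(BJ)/def2-SVP in the gas phase. The low-mode treatment in that state has a barrier that comes to 30.0 kcal/mol in free energy (low modes after Grimme, 1 M) above the separated molecules at ωB97M-V/def2-TZVP//B3LYP-D3(BJ)/def2-SVP in the gas phase.

Every barrier so far starts from the separated molecules. What about the other zero? Starting at the reactant end of the path, the step has a barrier that comes to 23.1 kcal/mol in electronic energy above the complex of the two partners at ωB97M-V/def2-TZVP//B3LYP-D3(BJ)/def2-SVP in the gas phase. The same zero carries a barrier that comes to 25.2 kcal/mol in free energy (low modes after Grimme, 1 M) above the complex of the two partners at ωB97M-V/def2-TZVP//B3LYP-D3(BJ)/def2-SVP in the gas phase. The distance between the two zeros needs a note of its own. Counted from the complex of the two partners the barrier in electronic energy at B3LYP-D3(BJ)/def2-SVP in the gas phase is 9.1 kcal/mol higher than counted from the separated molecules. One caution: in a basis of this size each partner borrows the other's basis functions once the two are close, which lowers the complex and the transition state by a few kcal/mol against the separated molecules (basis-set superposition).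

Now to where the step leads. The step shows a reaction energy of -37.1 kcal/mol in electronic energy between the minima at the two ends of the path at ωB97M-V/def2-TZVP//B3LYP-D3(BJ)/def2-SVP in the gas phase. The path has a reaction energy of -32.8 kcal/mol in electronic energy between the minima at the two ends of the path at B3LYP-D3(BJ)/def2-SVP in the gas phase.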